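`Fc1cccc([C:9]#[N+:5][CH-:4][C:1](C(F)(F)F)=[CH2:7])c1`

This case concerns one ring closure, and the discussion stays with what the drawn structures and the calculation show. The reactant carries its substituents on a chain of five atoms. C9 bears a fluorophenyl ring, with the fluorine meta to C9, and is joined by a triple bond to N5, which carries a formal positive charge. N5 is bonded to C4, a carbon with one hydrogen and a formal negative charge. C4 is joined to C1, which bears the trifluoromethyl group, and C1 is joined by a double bond to C7, a methylene end.

The reaction as drawn is `Fc1cccc([C:9]#[N+:5][CH-:4][C:1](C(F)(F)F)=[CH2:7])c1>>Fc1cccc([C:9]2=[N:5][CH:4]=[C:1](C(F)(F)F)[CH2:7]2)c1`. The step drawn here, read from left to right, is a 1,5-electrocyclisation of a C-vinyl nitrile ylide.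

On the right, the same five atoms make a five-membered ring that holds one nitrogen, N5, and four carbons, and the formal charges are gone. One bond forms, C9-C7, and it closes the ring. C1-C7 drops to a single bond, C4-C1 rises to a double bond, and C9-N5 is drawn double on the right where it is triple on the left. The trifluoromethyl group remains on C1 and the fluorophenyl ring on C9. C7, still a methylene carbon, stands between those two substituted ring atoms.

Two conventions apply to the discussion of the path. What follows is electronic energy at B3LYP-D3(BJ)/def2-SVP in the gas phase, with each barrier counted from the minimum at the reactant end of the path, wherever nothing else is named. Also, the bond orders are of Wiberg's kind, in the IAO basis.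

Where, along the stretch in which the bonds change, does the transition state lie? 31% of the stretch of the path in which the bonds change lies before the transition state. The bond to look at there is C9-C7. The point at 31% of the stretch of the path in which the bonds change has an electronic energy at B3LYP-D3(BJ)/def2-SVP in the gas phase of 11.6 kcal/mol above the minimum at the reactant end of the path, with 2.45 Å for C9-C7 (bond order 0.32).

How high does the barrier stand? The calculation gives an 11.6 kcal/mol barrier at B3LYP-D3(BJ)/def2-SVP in the gas phase, in electronic energy, above the minimum at the reactant end of the path, set beside a 9.7 kcal/mol barrier at ωB97M-V/def2-TZVP//B3LYP-D3(BJ)/def2-SVP in the gas phase, in electronic energy, above the minimum at the reactant end of the path.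

How far has the forming bond C9-C7 come at the transition state? Early or late is judged here by the bond order: the forming bond has come 25% of its way at the transition state (early under 40%, late over 60%), which makes it early; the place on the way, in per cent of the stretch, is a second measure.

By what point of the stretch has C9-C7 made half of its change? C9-C7 has made half of its change by 50% of the stretch of the path in which the bonds change. The path has a single stage.

Then the bond to look at is C9-C7 once more. The point at 96% of the stretch of the path in which the bonds change has an electronic energy at B3LYP-D3(BJ)/def2-SVP in the gas phase of 25.6 kcal/mol below the minimum at the reactant end of the path, with 1.69 Å for C9-C7 (bond order 0.95). From the point at 96% of that stretch the energy has 19.0 kcal/mol yet to fall to the minimum at the product end of the path. The step as a whole has a -44.6 kcal/mol reaction energy at B3LYP-D3(BJ)/def2-SVP in the gas phase, in electronic energy, between the minima at the two ends of the path. On the same geometries the more reliable ωB97M-V/def2-TZVP gives this step a reaction energy of -52.4 kcal/mol.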